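Reading the drawing: in `COC(=O)[C@@H]1[C@@H]([N+](=O)[O-])[C@H:6]2[CH:1]=[CH:9][C@@H:3]1[C:2](=O)[O:8]2>>O=[C:2]=[O:8].COC(=O)[C@@H]1[C@@H]([N+](=O)[O-])[CH:6]=[CH:1][CH:9]=[CH:3]1` a nitro group sits on the carbon bonded to C6, and a methyl ester group sits on the carbon bonded to C3. As drawn, from left to right, this step is a retro-Diels-Alder loss of carbon dioxide from the bicyclic adduct of a 2-pyrone and an alkene. Note to self on the skeleton: C6 and C3 are the two bridgeheads, each carrying one hydrogen, and three two-atom bridges run between them. One bridge is the alkene, with C1 on C6 and C9 on C3. One is the lactone, with O8 on C6 and the carbonyl carbon C2 on C3. The third is the pair of saturated carbons holding the nitro and ester groups, each of these carbons also with one hydrogen. C3-C2 breaks and C6-O8 breaks in the same step. O8-C2 rises to a double bond, and C2 leaves with its carbonyl oxygen and O8 as `O=C=O`. In the ring, C9-C1 drops to a single bond, while C3-C9 and C1-C6 each rise to a double bond. What is new in `COC(=O)[C@H]1[CH:3]=[CH:9][CH:1]=[CH:6][C@@H]1[N+](=O)[O-]` is a conjugated diene inside a six-membered carbocycle: C6 and C3 are now alkene carbons, each bearing one hydrogen, and the nitro and ester carbons are the ring's two saturated positions. On geometries from B3LYP-D3(BJ)/def2-SVP throughout: electronic energies in the gas phase, with barriers from the reactant at its lowest located minimum. 32.0 kcal/mol at B3LYP-D3(BJ)/def2-SVP, 29.9 kcal/mol at B3LYP-D3(BJ)/def2-TZVP: this step's barrier moves by -2.1 kcal/mol between the two. That move has a median of -2.4 kcal/mol in its class (244 steps computed alike) and runs from -3.0 kcal/mol to -1.9 kcal/mol in eight of ten: this step lies inside that span. What carries over to a next step computed alike is the barrier at B3LYP-D3(BJ)/def2-SVP plus the class's median, with an allowance of 0.6 kcal/mol, as an estimate of the barrier at B3LYP-D3(BJ)/def2-TZVP: the sum lay that near in eight of ten or more of the steps counted. If nothing is added, this step's barrier at B3LYP-D3(BJ)/def2-SVP is 2.1 kcal/mol off the one at B3LYP-D3(BJ)/def2-TZVP; with the median added the sum reads 29.6 kcal/mol and misses by 0.3 kcal/mol: within the allowance. This step is not among the 244 steps counted. On the same geometries the more reliable ωB97M-V/def2-TZVP gives this step a barrier of 39.6 kcal/mol.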